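Read the reactant `[CH3:7][CH:6]([NH2:8])[CH:9](N)[CH:2]=[O:1]` as drawn. It is a four-carbon chain with an aldehyde at one terminus and a methyl group at the other. Between them sit two carbons, C9 and C6, and each bears an amino group. C9 is bonded to the aldehyde carbon C2, and C6 is bonded to the methyl carbon C7 and to the amino nitrogen N8. The fork lies in what happens around these two carbons.

In channel 2, written out as `C[CH:6]([NH2:8])[CH:9](N)[CH:2]=O>>C/[CH:6]=[CH:9]/N.O=[CH:2][NH2:8]`, the amino group on C6 changes partner. N8-C2 forms, C6-N8 breaks and C9-C2 breaks. The reacting atoms N8, C6, C9 and C2 make a ring of four atoms at the transition state, and the products are `C/C=C/N` and `NC=O`.

In channel 1, written out as `N[CH:9]([CH:2]=[O:1])[CH:6](N)[CH3:7]>>N/[CH:9]=[CH:2]\[OH:1].N[CH:6]=[CH2:7]`, a methyl hydrogen changes partner. O1-H7 forms, C7-H7 breaks and C9-C6 breaks. C6-C7 rises to a double bond, C9-C2 rises to a double bond, and C2-O1 drops to a single bond. Here the ring at the transition state has six atoms, and the products are `N/C=C\O` and `C=CN`.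

What would one expect from the structures alone? The forecaster reasoned that a ring of six atoms could keep comfortable angles and should spread the electron shift over the whole ring. It thought that the two amino groups would stabilise the double bonds developing next to them. For the ring of four atoms the forecaster expected sharply bent bonds and poor overlap, and it reasoned that the nitrogen lone pair could soften this only slightly. The forecaster expected that channel 1 would have the lower barrier, and it thought that the gap should be wide.

For the convention, energies are given in electronic energy at B3LYP-D3/TZVP in the gas phase, unless something else is named, and a barrier is counted from the reactant as the data set optimised it on its own. The energies are the RGD1 data set's own, at B3LYP-D3/TZVP; the set assigned each saddle point to its reaction with a trained classifier and reports no path followed from any of them at a DFT level; bond orders and charges are ours, at B3LYP-D3(BJ)/def2-SVP on the data set's geometries. On which barrier is which: the blind forecast that channel 1 would have the lower barrier holds: the barrier in electronic energy at B3LYP-D3/TZVP in the gas phase (above the reactant as the data set optimised it on its own) on channel 2, 54.6 kcal/mol, is higher than that on channel 1, 36.0 kcal/mol. In the calculation, channel 1 has the lower barrier of the two channels told here, and the barrier in electronic energy at B3LYP-D3/TZVP in the gas phase (above the reactant as the data set optimised it on its own) of channel 2 lies 18.6 kcal/mol above that of channel 1. As for the size of that gap, the blind forecast of 25.0 kcal/mol for the gap by which channel 1 would lie below the other, both barriers taken in electronic energy at B3LYP-D3/TZVP in the gas phase (above the reactant as the data set optimised it on its own), came out 6.4 kcal/mol too large.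

The two product sides differ as well: the reaction energy in electronic energy at B3LYP-D3/TZVP in the gas phase (between the molecules of the two sides, each as the data set optimised it on its own) on channel 2, -1.6 kcal/mol, is lower than that on channel 1, 27.6 kcal/mol.

Now to what sets the two saddle points apart. A word on the yardstick: the bond orders are of Wiberg's kind, in the IAO basis, at B3LYP-D3(BJ)/def2-SVP on the data set's geometries. At the four-atom ring, N8-C2 stands at 66% of its change in bond order at the transition state of channel 2, C6-N8 stands at 59% of its change in bond order, and C9-C2 stands at 39% of its change in bond order. Setting the carbon-carbon bond beside the two bonds to nitrogen: at the transition state of channel 2, C9-C2 is less advanced than N8-C2, and at the transition state of channel 2, C6-N8 is further along than C9-C2.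

At the six-atom ring, C9-C6 stands at 87% of its change in bond order at the transition state of channel 1, C7-H7 stands at 39% of its change in bond order, and O1-H7 stands at 33% of its change in bond order. For the carbon-carbon bond beside the two bonds to hydrogen: at the transition state of channel 1, C9-C6 is further along than O1-H7, and at the transition state of channel 1, C7-H7 is less advanced than C9-C6.

How evenly are the changes shared out in each ring? The computed answer is that the synchronicity at the transition state of channel 1, 0.68, is smaller than that at the transition state of channel 2, 0.85. How far has each saddle point come overall? By the averages, the mean share of their change in bond order that the three forming and breaking bonds have made at the transition state of channel 1, 53%, and that at the transition state of channel 2, 55%, are about the same, and the transition state is central in both channels.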